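A: Which bonds have to be made and broken in `O=[S@:5]1[O:1][CH2:9][CH:3]=[CH:8][C@H:2]1C1CCCC1>>O=[S:5]=[O:1].C1CCC(/[CH:2]=[CH:8]/[CH:3]=[CH2:9])C1`?

B: Two bonds have to break, C2-S5 and C9-O1, and every bond to be made lies between atoms already joined. As drawn, from left to right, this step is a retro-hetero-Diels-Alder loss of sulfur dioxide from a sultine to a diene. Take the left side. The reactant is one molecule, a six-membered ring of S5, O1, C9, C3, C8 and C2. S5 is a sulfur atom with a doubly bonded oxygen outside the ring, and it holds ring oxygen O1 and ring carbon C2. C9 is a methylene group between O1 and C3. C2 carries one hydrogen and a cyclopentyl group, and C2 and S5 are both drawn as stereocentres. C3 and C8 each carry one hydrogen and share the double bond of the ring.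

The right side holds two separate molecules. One is sulfur dioxide, where S5 bears O1 and the other oxygen, and O1-S5 rises to a double bond. The other is an open-chain diene with C2, C8, C3 and C9 in a row, the cyclopentyl group on C2 and a methylene end at C9. C2-C8 rises to a double bond, drawn trans, C3-C9 rises to a double bond, and C8-C3 drops to a single bond. Neither C2 nor S5 is a stereocentre on this side.

A reaction energy is the difference between the separate, relaxed molecules of the two sides; only the level of the energy changes: the geometries are those of B3LYP-D3(BJ)/def2-SVP; the energies are electronic, in the gas phase. This step's reaction energy reads 5.0 kcal/mol at B3LYP/def2-SVP and 15.4 kcal/mol at B3LYP-D3(BJ)/def2-SVP: the reaction energy shifts by +10.4 kcal/mol. Over 326 counted steps of this class, shifts run from +6.0 kcal/mol to +8.9 kcal/mol in eight cases of ten, with a median of +7.7 kcal/mol; this step, one of those counted, lies over that span. With a further step of this class in hand, the class's rule gives its reaction energy at B3LYP-D3(BJ)/def2-SVP as the one at B3LYP/def2-SVP plus 7.7 kcal/mol, usually to within 1.7 kcal/mol (how far the span above reaches from its median); the margin tells how well the one level can stand in for the other in this class, not how accurate either is. For this step the rule yields 5.0 kcal/mol plus 7.7 kcal/mol, that is 12.7 kcal/mol; the calculation at B3LYP-D3(BJ)/def2-SVP has 15.4 kcal/mol, 2.7 kcal/mol away, outside the margin.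

How often such an estimate holds was counted on some computed cases of the class; for further cases it may hold less often.

The def2-SVP basis is too small for the bonds of oxidised sulfur. With the geometries unchanged, a better level, ωB97M-V/def2-TZVP, gives this step a reaction energy of +7.5 kcal/mol.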